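Take a look at this reaction: `O=c1o[c:8](C(F)(F)F)[cH:5][cH:6][cH:7]1.CO[C:3]#[CH:2]>>CO[C:3]1=[CH:2][C@@H:7]2C(=O)O[C@@:8]1(C(F)(F)F)[CH:5]=[CH:6]2`. Two bonds have to be made, C7-C2 and C8-C3, and no bond drawn on the left breaks outright. Which atoms are these? On the left stand two molecules. One is `O=c1[cH:7][cH:6][cH:5][c:8](C(F)(F)F)o1`, a six-membered ring built from the four carbons C8, C5, C6 and C7, a carbonyl carbon and a ring oxygen. The other is `[CH:2]#[C:3]OC`, whose triple bond joins C2 and C3. On the right stands a single molecule, `COC1=C[C@H]2C=C[C@]1(C(F)(F)F)OC2=O`. As drawn, from left to right, this step is a Diels-Alder reaction of a 2-pyrone with an alkyne.

What sits on the reacting atoms? Start with the ring. C7 carries one hydrogen, and its neighbour in the ring is the carbonyl carbon. C8 carries the trifluoromethyl group, and its neighbour on that side is the ring oxygen. Between them, C5 and C6 carry one hydrogen each. Now the alkyne. C2 is its terminal carbon and carries one hydrogen. C3 carries the methoxy group, attached through its oxygen.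

Which end meets which? C2 goes to C7, and C3 goes to C8. You can read that off the product: the carbon with the methoxy group is bonded directly to the carbon with the trifluoromethyl group.

What happens to the remaining bonds? Draw the ring with alternating bonds. Then C5-C8 and C7-C6 are its two carbon-carbon double bonds, and C6-C5 is the single bond between them. On the right, C5-C8 drops to a single bond, and C7-C6 drops to a single bond too. C6-C5 rises to a double bond. In the former alkyne, C2-C3 goes from a triple bond to a double bond, and that double bond still carries the methoxy group on C3.

And what does the product look like? It holds a ring of six carbons: C2, C3, C8, C5, C6 and C7. The ester link survives intact and now forms a bridge across that ring, with the carbonyl carbon on C7 and the oxygen on C8.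

Energies are electronic, at B3LYP-D3(BJ)/def2-SVP in the gas phase, counted from the complex of the two partners; how far a bond has come means the share made of its change in Wiberg bond order between the path's two ends. The barrier comes to 25.5 kcal/mol, the reaction energy to -39.3 kcal/mol. At the saddle point C7-C2 measures 2.26 Å (bond order 0.31) and C8-C3 measures 2.25 Å (bond order 0.30). The 375 steps of its class, computed alike, have a median of 33% for how far the two forming bonds have come at the saddle point, and eight of ten lie between 31% and 34%; here it is 31% on the mean: this step lies at the lower edge of that span, within a point of its end. Cut in two at their median reaction energy, -32.2 kcal/mol, these steps part so: the more downhill half has its saddle points at a median of 32%, the other half at 34%: in this class the bonds have come less far at the saddle points of the more downhill steps; this step is of the more downhill half. Three classes computed alike, in the order of their median reaction energies, each with that median and with the median of how far the bonds have come at its saddle points: a 1,3-dipolar cycloaddition of a nitrile sulfide to an alkyne, 395 steps: -75.2 kcal/mol, 18%; this step's class, 375 steps: -32.2 kcal/mol, 33%; a 1,3-borotropic shift of an allylboron compound, 155 steps: +4.5 kcal/mol, 54%. Within 2 points of the median of this step's class: there lie eight of ten or more of its steps, and so much a next step of the class has to allow for; less far the more downhill that next step is.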